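In the reaction `CC(C)/[CH:9]=[S+:3]/[O-:2].C[C:7]#[C:8]C(F)(F)F>>CC(C)[C@@H:9]1[S:3][O:2][C:7](C)=[C:8]1C(F)(F)F`, C9 carries an isopropyl group and one hydrogen and is doubly bonded to S3, and S3 in turn carries O2, with a formal positive charge drawn on S3 and a formal negative charge on O2. The branching carbon of the isopropyl group is bonded directly to C9 and holds two methyl groups. In the other reactant, `C[C:7]#[C:8]C(F)(F)F`, C7 and C8 are joined by a triple bond; a methyl group sits on C7 and a trifluoromethyl group on C8. Each of these two alkyne carbons thus bears one carbon substituent and no hydrogen. As drawn, from left to right, this step is a 1,3-dipolar cycloaddition of a sulfine (a thiocarbonyl oxide) to an alkyne. Comparing the two sides of the equation atom by atom gives the bonds that change. C9-C8 forms, joining the carbon that bears the isopropyl group to the carbon that bears the trifluoromethyl group. O2-C7 forms, joining the oxygen to the carbon that bears the methyl group. C9-S3 drops to a single bond. C8-C7, a triple bond in the alkyne, is drawn as a double bond in the product. The link between S3 and O2 is drawn as a single bond on both sides, and the two formal charges of the sulfine are absent from the product, `C[C:7]1=[C:8](C(F)(F)F)[C@H:9](C(C)C)[S:3][O:2]1`. That product contains a ring of five atoms, which runs through C9, S3, O2, C7 and C8 and back to C9. Inside this ring, S3 is bonded to C9 and O2, and O2 is bonded to S3 and C7. The substituents stay on the atoms that carried them: the methyl group on C7, the trifluoromethyl group on C8, and the isopropyl group and the hydrogen on C9. C9 is drawn as a stereocentre with a defined configuration in the product. At the saddle point, the reacting atoms C9, S3, O2, C7 and C8 form a ring of five atoms. At B3LYP-D3(BJ)/def2-SVP in the gas phase: electronic energies, counted from the complex of the two partners; a bond's progress is the share made of its change in Wiberg bond order between the path's two ends. 15.7 kcal/mol up to the saddle point, -62.1 kcal/mol from end to end of the path. The saddle point has C9-C8 at 2.29 Å (bond order 0.30) and O2-C7 at 2.12 Å (bond order 0.30). On the mean the two forming bonds have come 28% of their way at the saddle point; the 405 steps of its class computed alike show a median of 30%, eight of ten between 28% and 31%: this step lies at the lower edge of that span, within a point of its end. Cut in two at their median reaction energy, -57.5 kcal/mol, these steps stand so: the more downhill half has its saddle points at a median of 29%, the other half at 30%: within a point of each other: in this class the two halves do not part; this step is of the more downhill half. Three classes computed alike, in the order of their median reaction energies, each with that median and with the median of how far the bonds have come at its saddle points: this step's class, 405 steps: -57.5 kcal/mol, 30%; a 1,3-dipolar cycloaddition of a nitrone to an alkene, 415 steps: -20.9 kcal/mol, 39%; a loss of carbon monoxide from a furan-2,3-dione to an alpha-oxoketene, 158 steps: +18.8 kcal/mol, 69%. In this step's class the bonds have come within 2 points of the class's median in eight of ten or more of the steps: so much to allow for on a next step of the class. A basis as small as def2-SVP describes oxidised sulfur poorly. On the same geometries the more reliable ωB97M-V/def2-TZVP gives this step a barrier of 22.8 kcal/mol and a reaction energy of -53.0 kcal/mol. At ωB97M-V/def2-TZVP the median reaction energy for this step's class would be about -50 kcal/mol in place of -57.5 kcal/mol.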